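Which bonds are made and broken in `COC(=O)[C:7](/[CH:4]=[N:2]/C(OC)OC)=[N+:6]=[N-:1]>>COC(=O)[c:7]1[cH:4][n:2](C(OC)OC)[n:1][n:6]1`, what sits at the reacting atoms, and what reaction energy does the step have?

As drawn, from left to right, this step is a ring closure of an alpha-diazoimine to a 1,2,3-triazole.

The bond to be made is N2-N1, which joins the imine nitrogen to the terminal nitrogen of the diazo group and closes the chain into a ring. No link between two atoms is broken; what remains are changes of drawn bond order. C4-C7 rises to a double bond. N2-C4 drops to a single bond. The carbon-nitrogen double bond of the diazo group is drawn single on the product side.

The reactant is one open-chain molecule, with its diazo group and its imine joined through C4-C7. The methyl ester group stands on C7, a hydrogen on C4 and a dimethoxymethyl group on N2, while N1 carries no further group. The drawing puts a formal positive charge on N6 and a formal negative charge on N1. The product is also one molecule, with a five-membered ring of three nitrogen atoms and two carbon atoms, and it is drawn with no formal charge.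

Everything here is at B3LYP-D3(BJ)/def2-SVP in the gas phase, the geometries and harmonic frequencies too; a reaction energy here is the product side's energy less the reactant side's, taken between the reactant and the product, each at its lowest located minimum; in this class one molecule becomes another; 298.15 K, every species an ideal gas at 1 atm. For this step the calculation gives a reaction energy of -14.6 kcal/mol in electronic energy and of -12.1 kcal/mol in free energy: its correction is +2.5 kcal/mol. +1.4 kcal/mol is the entropy term by itself: with the count of molecules unchanged, translation carries over and rotation nearly so; the rest of the correction, +1.1 kcal/mol, is zero-point energy and thermal enthalpy. Whatever the class, over 14,077 computed steps in which one molecule becomes another, the largest with 26 non-hydrogen atoms, the median of the corrections is 0.0 kcal/mol and four in five fall between -1.7 kcal/mol and +2.8 kcal/mol; for a step whose class is not counted, that gives: the electronic reaction energy as it stands, margin 2.8 kcal/mol. Narrowed to this class (92 counted steps) the median correction is +3.1 kcal/mol and four in five fall between +2.3 kcal/mol and +3.7 kcal/mol; this step lies inside that range. For a further step of the class: add 3.1 kcal/mol to its electronic reaction energy to obtain the one in free energy; margin 0.8 kcal/mol (how far that range reaches from its median); the margins told here describe the correction's spread, not the reaction energy's accuracy. Worked on this step, the rule by the count of molecules keeps -14.6 kcal/mol; computed: -12.1 kcal/mol; 2.5 kcal/mol apart, inside the count's margin of 2.8 kcal/mol. By the class's rule the estimate is -14.6 kcal/mol plus 3.1 kcal/mol, or -11.5 kcal/mol: a gap of 0.6 kcal/mol to the computed -12.1 kcal/mol, inside that rule's margin of 0.8 kcal/mol; on this step the class's rule is the closer of the two.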